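`CO[c:8]1[cH:5][cH:9]o[cH:7]1.FC[CH:1]=[O:4]`

Notes to self, for later. Two bonds to make: C7-C1 and C9-O4, in `CO[c:8]1[cH:5][cH:9]o[cH:7]1.FC[CH:1]=[O:4]>>CO[C:8]1=[CH:5][C@H:9]2O[C@@H:7]1[C@H:1](CF)[O:4]2`. C7 and C9 are the two ring carbons bonded to the ring oxygen. C8 carries the methoxy group, and C5 is the ring CH between C8 and C9. C1 is the aldehyde carbon with the fluoromethyl group on it, and O4 is its oxygen. Then the redrawing of the rest. C1-O4 drops to a single bond. C7-C8 drops to a single bond. C5-C9 drops to a single bond. C8-C5 rises to a double bond. In the product, C7 and C9 are joined through the old ring oxygen, through C1 and O4, and through C8 and C5.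

As drawn, from left to right, this step is a hetero-Diels-Alder reaction of a diene with a heterodienophile.

At the saddle point the reacting atoms form a ring of six atoms, and the shape is exo. That saddle point and the minima on both sides were optimised at B3LYP-D3(BJ)/def2-SVP, in the gas phase; every other level below is a single point on those structures. How high is the barrier at the geometry's own level? What do the other levels give for this same saddle point, and what do they give for the reaction energy?

One convention for these notes: unless something else is named, barriers are counted from the separated molecules and given in electronic energy, in the gas phase, at B3LYP-D3(BJ)/def2-SVP.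

The step starts from a 12.8 kcal/mol barrier at B3LYP-D3(BJ)/def2-SVP in the gas phase, in electronic energy, above the separated molecules. The first single point brings a 14.8 kcal/mol barrier at M06-2X/6-311+G(d,p)//B3LYP-D3(BJ)/def2-SVP in the gas phase, in electronic energy, above the separated molecules. The second one yields a 15.2 kcal/mol barrier at ωB97M-V/def2-TZVP//B3LYP-D3(BJ)/def2-SVP in the gas phase, in electronic energy, above the separated molecules. Then comes a 14.4 kcal/mol barrier at ωB97X-D/def2-SVP//B3LYP-D3(BJ)/def2-SVP in the gas phase, in electronic energy, above the separated molecules. Keeping that name and changing the basis set, the calculation arrives at a 17.7 kcal/mol barrier at ωB97X-D/def2-TZVP//B3LYP-D3(BJ)/def2-SVP in the gas phase, in electronic energy, above the separated molecules.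

Now the two ends of the path. The geometry's own level has a -4.1 kcal/mol reaction energy at B3LYP-D3(BJ)/def2-SVP in the gas phase, in electronic energy, between the separate, relaxed molecules of the two sides. The first single point on the minima brings a -8.1 kcal/mol reaction energy at M06-2X/6-311+G(d,p)//B3LYP-D3(BJ)/def2-SVP in the gas phase, in electronic energy, between the separate, relaxed molecules of the two sides. The second one yields a -7.9 kcal/mol reaction energy at ωB97M-V/def2-TZVP//B3LYP-D3(BJ)/def2-SVP in the gas phase, in electronic energy, between the separate, relaxed molecules of the two sides. Then comes a -8.2 kcal/mol reaction energy at ωB97X-D/def2-SVP//B3LYP-D3(BJ)/def2-SVP in the gas phase, in electronic energy, between the separate, relaxed molecules of the two sides. The remaining single point has a -4.1 kcal/mol reaction energy at ωB97X-D/def2-TZVP//B3LYP-D3(BJ)/def2-SVP in the gas phase, in electronic energy, between the separate, relaxed molecules of the two sides.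

Back to the saddle point, to set each barrier against the geometry's own level, in the same order. First, going from B3LYP-D3(BJ)/def2-SVP to M06-2X/6-311+G(d,p)//B3LYP-D3(BJ)/def2-SVP, in electronic energy in the gas phase, raises the barrier, counted from the separated molecules, by 2.0 kcal/mol. For the second single point, going from B3LYP-D3(BJ)/def2-SVP to ωB97M-V/def2-TZVP//B3LYP-D3(BJ)/def2-SVP, in electronic energy in the gas phase, raises the barrier, counted from the separated molecules, by 2.4 kcal/mol. For the third, going from B3LYP-D3(BJ)/def2-SVP to ωB97X-D/def2-SVP//B3LYP-D3(BJ)/def2-SVP, in electronic energy in the gas phase, raises the barrier, counted from the separated molecules, by 1.6 kcal/mol. And for the fourth, going from B3LYP-D3(BJ)/def2-SVP to ωB97X-D/def2-TZVP//B3LYP-D3(BJ)/def2-SVP, in electronic energy in the gas phase, raises the barrier, counted from the separated molecules, by 4.9 kcal/mol.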